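The forecaster thought at once of a ring contraction that should cost a great deal. Let us put the structures on the board and follow that thought. On the left we have `C[c:8]1[o:4][cH:5][n:3][cH:6]1`, a five-membered ring in which C8 carries the methyl group and is bonded to O4 and to C6. On the right we have `C[C:8]1=[CH:6][N:3]1[CH:5]=[O:4]`, a three-membered ring of C8, C6 and N3, with a formyl group made of C5 and O4 hanging on N3. To get from one to the other, C8-O4 breaks and C8-N3 forms. The four atoms C8, O4, C5 and N3 make up the ring of reacting atoms at the transition state.

The forecaster reasoned that the reactant would give up the delocalization of its five ring atoms. It reasoned that C8-O4 should be a strong bond with partial double character. The forecaster judged that the small ring of the product would be an unfavourable arrangement. The forecaster thought that the methyl group could steady some developing positive character on C8, and it thought that the emerging formyl group could take up some electron density from N3. Neither effect was expected to make up for the cost. From so costly a reaction the forecaster inferred that the transition state should look like the product, with the breaking bond expected to be almost gone and the forming bond expected to be on its way. The barrier was expected to be the price of undoing the delocalized ring, of bending C8 over toward nitrogen and of cutting the carbon-oxygen bond.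

Now we turn to what the calculation gives, and we begin with geometry. We start from C8-O4 measuring 1.37 Å at the reactant end of the path. At the saddle point the calculation gives lengths of 2.11 Å for C8-N3 and 2.62 Å for C8-O4 at the transition state. For scale, the finished three-membered ring has C8-N3 measuring 1.50 Å at the product end of the path.

How far have the two bonds come? A word on terms: by bond order is meant the Wiberg bond order in the IAO basis, by charge the IAO charge, at B3LYP-D3(BJ)/def2-SVP. The calculation gives C8-O4 with a bond order of 0.10 at the transition state and C8-N3 with a bond order of 0.53. In terms of progress, C8-O4 has covered 92% of the way to its product bond order, while C8-N3 has covered 58% of the way to its product bond order. As for the sequence, along the path C8-O4 changes before C8-N3, and the path has a single stage. For the oxygen that departs from C8 the calculation gives -0.25 e on O4 at the reactant end of the path and then -0.50 e on O4 at the transition state. For the carbon it leaves, the calculation gives 0.15 e on C8 at the reactant end of the path and 0.16 e on C8 at the transition state.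

Now we need energies, and we fix the convention: unless something else is named, an energy here is an electronic energy at ωB97M-V/def2-TZVP on geometries from B3LYP-D3(BJ)/def2-SVP in the gas phase, and a barrier is counted from the minimum at the reactant end of the path. The calculation gives a reaction energy of 71.1 kcal/mol in electronic energy between the minima at the two ends of the path at ωB97M-V/def2-TZVP//B3LYP-D3(BJ)/def2-SVP in the gas phase. For the climb, the same saddle point gives a barrier in electronic energy above the minimum at the reactant end of the path in the gas phase of 82.8 kcal/mol at B3LYP-D3(BJ)/def2-SVP, 87.8 kcal/mol at M06-2X/def2-TZVP and 86.6 kcal/mol at ωB97M-V/def2-TZVP.

We go through the guesses one at a time. On the place of the saddle point along the path, the blind forecast that the transition state would be late holds: the transition state is late. On the forming bond, the blind forecast of 1.75 Å for C8-N3 at the transition state came out 0.36 Å too short. On the breaking bond, the forecast of 2.00 Å for C8-O4 came out 0.62 Å too short. On the height, the blind forecast of 65.0 kcal/mol for the barrier in electronic energy above the minimum at the reactant end of the path at ωB97M-V/def2-TZVP//B3LYP-D3(BJ)/def2-SVP in the gas phase came out 21.6 kcal/mol too low.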